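`C[B:8](C)[C@H:3]1[CH:5]=[CH:2][CH:1]=[C:6]1c1ccc(Br)cc1>>C[B:8](C)[C@@H:5]1[CH:3]=[C:6](c2ccc(Br)cc2)[CH:1]=[CH:2]1`

`C[B:8](C)[C@H:3]1[CH:5]=[CH:2][CH:1]=[C:6]1C1CC1>>C[B:8](C)[C@@H:5]1[CH:3]=[C:6](C2CC2)[CH:1]=[CH:2]1`

As drawn, from left to right, either reaction is a [1,5]-sigmatropic shift of a boryl group around a cyclopentadiene ring.

The two structures differ in one group, the substituent on C6: the 4-bromophenyl member carries a benzene ring with bromine para to its point of attachment, and the cyclopropyl member carries a three-membered carbon ring. Each reactant is built on a five-membered carbon ring, C3, C5, C2, C1 and C6. C3 is the saturated ring carbon and bears one hydrogen and a dimethylboryl group, whose boron atom is B8. The ring double bonds are C5-C2 and C1-C6.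

In both reactions one bond forms, B8-C5, and one breaks, B8-C3, so boron passes from C3 to the neighbouring ring carbon C5. In the same step, C3-C6 rises to a double bond, C2-C1 rises to a double bond, C5-C2 drops to a single bond and C1-C6 drops to a single bond.

The varied group sits on C6, an atom that neither forms nor breaks a bond to boron. C6 is directly bonded to C3, the carbon that gives up boron, and lies two bonds from C5, the carbon that receives it. The bond from C6 to the varied group is drawn single on both sides. Each product is an isomer of its reactant: a cyclopentadiene with the dimethylboryl group on C5, now the saturated ring carbon, and the varied group still on C6.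

The two barriers have the same kind of zero: the reactant at its lowest located minimum; no structure is optimised anew in the solvent model: the geometries are the gas-phase ones; gaps of 1.0 kcal/mol or less are left uncalled; electronic energy and the level B3LYP-D3(BJ)/def2-SVP apply to every barrier here.

In the gas phase one finds a barrier of 4.8 kcal/mol for the 4-bromophenyl member and of 3.6 kcal/mol for the cyclopropyl member; the gap is 1.2 kcal/mol, and the lower barrier is the cyclopropyl member's.

The barriers in a conductor-like polarizable continuum model of toluene are 4.9 kcal/mol for the 4-bromophenyl member and 3.6 kcal/mol for the cyclopropyl member; between the two lies a gap of 1.3 kcal/mol, the cyclopropyl member being the lower.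

With the change of medium the 4-bromophenyl member's barrier moves by +0.1 kcal/mol and the cyclopropyl member's by 0.0 kcal/mol: the gap (the cyclopropyl member's barrier less the 4-bromophenyl member's) goes from -1.2 kcal/mol to -1.3 kcal/mol and so moves by 0.1 kcal/mol.

Among 71 counted pairs that 53 reactions of the class form, barriers move by 0.1 kcal/mol in the median, gaps by 0.1 kcal/mol, each taken without its sign; in eight of ten pairs the gap moves by 0.4 kcal/mol at most; of the 45 pairs whose gap is called in the gas phase, the order in the conductor-like model of toluene is the same in 42, the reverse in none and too close to call in 3; the count takes in this pair too.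

If a further pair of this class is in question, the estimate of the gap in the conductor-like model of toluene is the gap in the gas phase, to within 0.4 kcal/mol in eight cases of ten; a barrier's own median move, 0.1 kcal/mol, does not exceed a gap's 0.1 kcal/mol; how true the continuum model is lies outside these numbers.

Worked on this pair: a move of 0.1 kcal/mol, within the allowance of 0.4 kcal/mol; and the order stands: the lower barrier is the cyclopropyl member's in the gas phase and in the conductor-like model of toluene.

How often such an estimate holds was counted on some computed cases of the class; for further cases it may hold less often.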